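Here is the step as you find it drawn: `C[C:8](=[O:7])[N:9](C)[SiH2:6]C(F)(F)F>>C/[C:8]([O:7][SiH2:6]C(F)(F)F)=[N:9]\C`. What sits at the reacting atoms? Si6 carries two hydrogens and a trifluoromethyl group, and its fourth bond runs to N9. N9 also bears a methyl group, and its third bond goes to C8, the carbonyl carbon. C8 holds a methyl group of its own and a double bond to O7, and O7 has no other partner. You are looking at an acetamide whose nitrogen carries a methyl group and a silyl group. As drawn, from left to right, this step is a 1,3-shift of a silyl group from nitrogen to oxygen. Which bonds change, then? The Si6-N9 bond breaks, and the new bond Si6-O7 forms. Between the other atoms, C8-O7 drops to a single bond and N9-C8 rises to a double bond. What is new in the product? Si6 now bears O7 in place of N9, O7 stands between Si6 and C8, and N9 has lost its silicon and keeps a double bond to C8 beside its methyl group. Geometries from B3LYP-D3(BJ)/def2-SVP; on them electronic energies in the gas phase, barriers from the reactant at its lowest located minimum. Between B3LYP-D3(BJ)/def2-SVP and B3LYP-D3(BJ)/def2-TZVP this step's barrier moves by -1.2 kcal/mol: from 9.1 kcal/mol to 7.9 kcal/mol. Its class, 185 steps computed alike, has a median of -0.5 kcal/mol for that change, with eight of ten from -0.9 kcal/mol to -0.2 kcal/mol: this step lies under the lower end of that span. The barrier at B3LYP-D3(BJ)/def2-SVP with the class's median added came within 0.4 kcal/mol of the barrier at B3LYP-D3(BJ)/def2-TZVP in eight of ten or more of these steps: allow for as much on a next step of the class. With nothing added this step's barriers at B3LYP-D3(BJ)/def2-SVP and at B3LYP-D3(BJ)/def2-TZVP lie 1.2 kcal/mol apart; with the median added the sum reads 8.6 kcal/mol and misses by 0.7 kcal/mol: outside the allowance. This step is itself among the 185 steps counted.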